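`Br[C:2]([CH:9]=[CH2:3])=[CH2:7].COC(=O)[C:1](Br)=[CH2:5]`

The ring of atoms in which the bonds change has six members, C1, C5, C3, C9, C2 and C7, and it can be traced through the labels of this reaction: `Br[C:2]([CH:9]=[CH2:3])=[CH2:7].COC(=O)[C:1](Br)=[CH2:5]>>COC(=O)[C@@:1]1(Br)[CH2:7][C:2](Br)=[CH:9][CH2:3][CH2:5]1`. As drawn, from left to right, this step is a Diels-Alder reaction. On the left stand two separate molecules. The diene `[CH2:3]=[CH:9][C:2](=[CH2:7])Br` is a chain of four carbons, C7, C2, C9 and C3, with its double bonds at C2-C7 and C3-C9. Its two ends are C7 and C3, and a bromine sits on the inner carbon C2. The dienophile `[CH2:5]=[C:1](Br)C(=O)OC` is a methyl ester with its double bond at C5-C1. C5 is a methylene end, and C1 carries a bromine and the ester group. On the right stands one molecule, `COC(=O)[C@:1]1(Br)[CH2:5][CH2:3][CH:9]=[C:2](Br)[CH2:7]1`, a six-membered carbon ring with a single double bond in it. Two bonds form: C3-C5 joins one end of the diene to the methylene end, and C7-C1 joins the other end to the carbon with the ester group. C2-C7 drops to a single bond, C3-C9 drops to a single bond, and C5-C1 drops to a single bond. C9-C2 rises to a double bond, and the bromine on C2 now stands on that ring double bond. In the product, C1 is a stereocentre, drawn with one configuration. The transition state of this step is endo, with the methoxycarbonyl as the reference group, and s-cis. The class is one in which two molecules become one; geometries, harmonic frequencies and energies are all computed at B3LYP-D3(BJ)/def2-SVP in the gas phase; both reaction energies are taken between the separate, relaxed molecules of the two sides, the reactant side's energy being taken off the product side's. This step's reaction energy: -51.3 kcal/mol in electronic energy, -46.0 kcal/mol with zero-point energy; the correction is +5.3 kcal/mol. The correction is a change in zero-point energy, the energy that every vibration keeps even at absolute zero: one molecule made from two has more vibrations than the two had together. Across all classes, over 22,029 computed steps in which two molecules become one (none larger than 28 non-hydrogen atoms), +4.5 kcal/mol is the median correction, and from +3.4 kcal/mol to +5.6 kcal/mol lie four in five; a step of an unknown class can go by this: add 4.5 kcal/mol to its electronic reaction energy, give or take 1.1 kcal/mol. That margin comes from the classes counted, most of them cycloadditions, and holds less often outside them. Set apart as this class, 4,083 counted steps show a median correction of +5.1 kcal/mol, with +3.6 kcal/mol to +5.6 kcal/mol for four in five; this step's own correction lies inside that range. With the class known, add 5.1 kcal/mol to a further step's electronic reaction energy to get the one with zero-point energy, with a margin of 1.5 kcal/mol, as far as that range reaches from the median; such a margin covers the correction alone and says nothing of how accurate either reaction energy is. Worked on this step, the rule by the count of molecules gives -46.8 kcal/mol; computed: -46.0 kcal/mol; 0.8 kcal/mol apart, inside the count's margin of 1.1 kcal/mol. With the class's median instead, -51.3 kcal/mol plus 5.1 kcal/mol makes -46.2 kcal/mol, 0.2 kcal/mol away from the computed -46.0 kcal/mol, inside the class's margin of 1.5 kcal/mol; on this step the class's rule is the closer of the two.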